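Look at the reaction as drawn: `C[CH:3]=[C:4]=O.C1CC([CH:1]=[O:9])C1>>C[C@@H:3]1[C:4](=O)[O:9][C@H:1]1C1CCC1`. What sits on the reacting atoms? Take the ketene, `C[CH:3]=[C:4]=O`, from the left. C3 carries a methyl group and one hydrogen, and a double bond joins it to C4. C4 carries that double bond and a second double bond to its terminal oxygen, so it is the central carbon of the ketene and bears no group of its own. Now the other molecule, `[O:9]=[CH:1]C1CCC1`, an aldehyde. C1 is its carbonyl carbon. It carries one hydrogen, the double bond to O9, and a cyclobutyl group, attached through a ring carbon that stands right next to C1. O9 is the carbonyl oxygen and bears nothing else.

The step drawn here, read from left to right, is a [2+2] cycloaddition of a ketene with a carbonyl compound to a beta-lactone.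

Which bonds change, then? Four atoms carry the whole change: C3, C4, C1 and O9. Two bonds form. C3-C1 is a new carbon-carbon bond, and it joins the carbon with the methyl group to the carbon with the cyclobutyl group. C4-O9 is a new carbon-oxygen bond, and it joins the central carbon of the ketene to the aldehyde oxygen. What happens to the double bonds? C3-C4 drops to a single bond, and C1-O9 drops to a single bond.

What do you get on the right? The product, `C[C@@H:3]1[C:4](=O)[O:9][C@H:1]1C1CCC1`, holds a four-membered ring of three carbons and one oxygen. Walk around it: C3 is bound to C4, C4 to O9, O9 to C1, and C1 back to C3. C3 now has four neighbours: its methyl group, its hydrogen, C4 and C1. C1 also has four: its cyclobutyl group, its hydrogen, O9 and C3. Both are drawn as stereocentres, with the configuration written into the structure. C4 keeps its terminal oxygen as a carbonyl group, and with O9 beside it the ring carbon C4 is now the carbon of a cyclic ester. The cyclobutyl ring and the methyl group pass through the step as they stand, with all their own bonds intact.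

At B3LYP-D3(BJ)/def2-SVP in the gas phase: electronic energies, counted from the complex of the two partners; a bond's progress is the share made of its change in Wiberg bond order between the path's two ends. 23.5 kcal/mol up to the saddle point, -28.4 kcal/mol from end to end of the path. The saddle point has C3-C1 at 2.44 Å (bond order 0.29) and C4-O9 at 1.67 Å (bond order 0.55). There the two forming bonds have come 40% of their way on the mean; in its class, 342 steps computed alike, the median is 34% and eight of ten lie between 29% and 41%: this step lies at the upper edge of that span, within a point of its end. These steps split at their median reaction energy, -30.7 kcal/mol: the more downhill half has its saddle points at a median of 32%, the other half at 36%: 4 points apart, the more downhill half the less far along, but step by step the tie is weak (a correlation of +0.33 between reaction energy and progress; under +0.50): in this class the two halves do not part clearly; this step is of the less downhill half. Three classes computed alike, in the order of their median reaction energies, each with that median and with the median of how far the bonds have come at its saddle points: 274 steps of the kind a retro-Diels-Alder loss of dinitrogen from a 3,6-dihydropyridazine to a diene: -31.5 kcal/mol, 38%; this step's own class, 342 steps: -30.7 kcal/mol, 34%; 333 steps of the kind a cheletropic loss of carbon monoxide from a cyclic ketone to a diene: +28.4 kcal/mol, 58%. A next step of this step's class has 7 points to allow for around the class's median: eight of ten or more of its steps keep within that.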